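`CC(C)(C)[C:4]([N:9](C)[SiH3:5])=[O:3]>>CC(C)(C)/[C:4](=[N:9]\C)[O:3][SiH3:5]`

`C[N:9]([SiH3:5])[CH:4]=[O:3]>>C/[N:9]=[CH:4]/[O:3][SiH3:5]`

As drawn, from left to right, either reaction is a 1,3-shift of a silyl group from nitrogen to oxygen.

The single change between the two structures is the group on C4: the tert-butyl member carries a tert-butyl group there, the hydrogen member a hydrogen atom. Each reactant is an amide. C4 is its carbonyl carbon, double-bonded to O3 and joined to N9, and N9 bears a methyl group and the silyl group, whose silicon atom is Si5. In both reactions the Si5-O3 bond forms and the Si5-N9 bond breaks. C4-N9 rises to a double bond, and C4-O3 drops to a single bond. C4 neither gains nor loses a neighbour, and the varied group stands on this atom, directly between O3 and N9, the two atoms that gain and lose a bond to Si5. Each product is a silyl imidate: Si5 is bonded to O3, and N9 retains its methyl group.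

For either member a barrier is the height above the reactant at its lowest located minimum; at 1.0 kcal/mol or less a gap counts as too close to call; the numbers compared are electronic energies in the gas phase; the geometries come from B3LYP-D3(BJ)/def2-SVP for both levels. At M06-2X/def2-TZVP the barrier is 9.5 kcal/mol for the tert-butyl member and 15.4 kcal/mol for the hydrogen member; the gap is 5.9 kcal/mol, and the lower barrier is the tert-butyl member's. The tert-butyl member comes to a barrier of 8.9 kcal/mol at ωB97M-V/def2-TZVP, the hydrogen member to one of 13.9 kcal/mol: the tert-butyl member has the lower barrier, by 5.0 kcal/mol. With the change of level the tert-butyl member's barrier moves by -0.6 kcal/mol and the hydrogen member's by -1.5 kcal/mol; with its sign, as the hydrogen member's barrier less the tert-butyl member's, the gap reads +5.9 kcal/mol and then +5.0 kcal/mol: a move of 0.9 kcal/mol. Taking the counted pairs of the class together, 244 pairs of 171 reactions, the same change of level moves a barrier by 1.3 kcal/mol in the median and a pair's gap by 0.3 kcal/mol, sizes without sign; eight of ten gaps move by 0.7 kcal/mol or less; where the gap is called at M06-2X/def2-TZVP, in 154 pairs, the order holds at ωB97M-V/def2-TZVP in 135, turns in none and is too close to call in 19; this pair is among those counted. If a further pair of this class is in question, what the gap is at M06-2X/def2-TZVP serves as the estimate at ωB97M-V/def2-TZVP, and eight of ten stay within 0.7 kcal/mol of that; a single barrier is another matter: its median move, 1.3 kcal/mol, is at least twice the gap's, 0.3 kcal/mol; what is counted is what the change of level does to a pair's gap, not the error of either level. The gap of this pair moves by 0.9 kcal/mol, which lies beyond the 0.7 kcal/mol that covers eight cases of ten; the tert-butyl member has the lower barrier at M06-2X/def2-TZVP and at ωB97M-V/def2-TZVP alike: the order holds.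

How often such an estimate holds was counted on some computed cases of the class; for further cases it may hold less often.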